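Starting from `CN(C)C(=O)[CH2:7][CH2:3][S@@:5](C)=[O:4]>>CN(C)C(=O)[CH:7]=[CH2:3].C[S:5][OH:4]`, what happens to the bonds H7-O4, H7-C7 and C3-S5, and what barrier does the step carry?

As drawn, from left to right, this step is a sulfoxide syn elimination.

H7-O4 forms, and H7-C7 and C3-S5 break. H7 passes from C7 to O4. In the reactant, S5 carries a methyl group, O4 and the methylene carbon C3. C3 is bonded to C7, and C7 carries H7, a second hydrogen and the carbonyl carbon of a dimethylamide group. C7-C3 rises to a double bond, which gives the unsaturated amide `[CH2:3]=[CH:7]C(=O)N(C)C`, with C3 as its methylene end. S5 and O4 end up in methanesulfenic acid, `C[S:5][OH:4]`, where S5 holds the methyl group and O4, and O4 holds the former H7. O4 is drawn doubly bonded to S5 in the reactant and singly bonded to it in the acid. S5 is drawn as a stereocentre in the reactant; with two neighbours in the acid, it is none.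

The zero of every barrier is the reactant at its lowest located minimum; every barrier here is an electronic energy at B3LYP-D3(BJ)/def2-SVP; the structures are the gas-phase ones throughout, and a solvent model is laid on them in single-point calculations. For this step the calculation gives a barrier of 19.0 kcal/mol in the gas phase and of 19.8 kcal/mol in a conductor-like polarizable continuum model of toluene: the change of medium shifts the barrier by +0.8 kcal/mol. Among the steps counted for the class, 106 in all, the shift of the barrier has +1.1 kcal/mol as its median and +0.4 kcal/mol to +1.6 kcal/mol as the span of eight in ten; this step belongs to those counted and lies within that span. With a further step of the class in view, add 1.1 kcal/mol to the value in the gas phase, and the result estimates that step's barrier in the conductor-like model of toluene; that estimate has a margin of 0.7 kcal/mol, the span's greatest distance from the median; no error of a continuum model is in that margin, only the spread of the shift; the margin of this class is larger than half of its median shift (0.7 kcal/mol against 1.1 kcal/mol): in eight of ten counted steps the barrier shifts the same way, by +0.4 kcal/mol at one end and +1.6 kcal/mol at the other. Worked through for this step, 19.0 kcal/mol plus 1.1 kcal/mol equals 20.1 kcal/mol, and the calculation in the conductor-like model of toluene has 19.8 kcal/mol, and that leaves 0.3 kcal/mol, inside the margin; the barrier in the gas phase, left as it is, lies 0.8 kcal/mol from the value computed in the conductor-like model of toluene. A basis as small as def2-SVP describes oxidised sulfur poorly. With the geometries unchanged, a better level, ωB97M-V/def2-TZVP, gives this step a gas-phase barrier of 28.3 kcal/mol.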